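Student: When the formyl group moves across this hydroxyallene, where on the path does the top lie, and how high is it?

Let us begin with what the drawing tells us. The reactant is `C=[C:7]=[C:6](O)[CH:2](C)[CH:4]=O`. C2 carries a methyl group, a hydrogen and the formyl carbon C4. Next to it stands C6, which bears the hydroxyl group and is doubly bonded to C7. C7 is the middle carbon of the allene, with a terminal methylene group on its other side. The product is `C=[C:7]([CH:4]=O)/[C:6](O)=[CH:2]/C`. Here C4 sits on C7. Comparing the two drawings, C7-C4 forms and C4-C2 breaks. C6-C2 rises to a double bond and C6-C7 drops to a single bond. The atoms C2, C6, C7 and C4 make up a ring of four atoms at the transition state, the formyl carbon bridging the two ends of a three-carbon chain.

What would somebody say who sees only these structures? The forecaster reasoned that the migrating carbon must bridge two distant termini while both partial bonds are long, and it reasoned that this makes such shifts costly. The forecaster thought that the hydroxyl group on C6 and the carbonyl group of the migrating unit would ease the shift compared with a plain alkyl migration. On timing, the forecaster argued that the old bond should stretch before the formyl carbon comes within bonding distance of C7. The forecaster judged the step to be downhill, so the top should not lie late. The forecaster assumed that the trailing new bond would push the other way, and it concluded that the top would be central. From breaking followed by forming the forecaster inferred that the path would run in two stages through one transition state.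

Now to the calculation, and two conventions come before anything else. For the energies, the level is B3LYP-D3(BJ)/def2-SVP in the gas phase and the energies are given in electronic energy, unless something else is named; a barrier is counted from the minimum at the reactant end of the path. For the bonding, the charges are IAO charges and the bond orders are of Wiberg's kind, in the IAO basis.

Follow the path from the reactant end and watch the formyl carbon between its two partners. The place to look at is the top, where C4 is held by both C2 and C7: at 35% of the stretch of the path in which the bonds change the electronic energy at B3LYP-D3(BJ)/def2-SVP in the gas phase is 45.6 kcal/mol above the minimum at the reactant end of the path, with C7-C4 at 1.84 Å (bond order 0.53), C4-C2 at 1.83 Å (0.57). The transition state lies at 35% of the stretch of the path in which the bonds change. On the position, the blind forecast that the transition state would be central holds: judged by how far the bond changes have come, the transition state is central.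

How high is that top? The path itself shows a barrier in electronic energy above the minimum at the reactant end of the path at B3LYP-D3(BJ)/def2-SVP in the gas phase that comes to 45.6 kcal/mol. A single-point energy on the same geometries yields a barrier in electronic energy above the minimum at the reactant end of the path at ωB97M-V/def2-TZVP//B3LYP-D3(BJ)/def2-SVP in the gas phase that comes to 46.2 kcal/mol. The blind forecast of 30.0 kcal/mol for the barrier in electronic energy above the minimum at the reactant end of the path at B3LYP-D3(BJ)/def2-SVP in the gas phase came out 15.6 kcal/mol too low.

Do the two bonds at C4 change one after the other? Two markers speak to this: C7-C4 is half changed at 35% of the stretch of the path in which the bonds change, and C4-C2 is half changed at 38% of that stretch. Concerning the sequence, the blind forecast that C4-C2 would change before C7-C4 along the path stays open: the calculation does not settle it.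

Next, look beyond the top, toward the product end, and ask what remains of the link from C4 to its old partner. There, at 76% of the stretch of the path in which the bonds change the electronic energy at B3LYP-D3(BJ)/def2-SVP in the gas phase is 12.4 kcal/mol above the minimum at the reactant end of the path, with C7-C4 at 1.53 Å (bond order 0.93), C4-C2 at 2.51 Å (0.08).

That leaves the form of the path as a whole, where the blind forecast that the path would run in two stages does not hold: the path has a single stage.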